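How high is the barrier in `O=[N+]([O-])[C:5]1=[C:9](Cl)[CH2:6][N:3]=[N:7][CH2:4]1>>O=[N+]([O-])[C:5]([C:9](Cl)=[CH2:6])=[CH2:4].[N:3]#[N:7]`, and how far have the bonds come at the top of it?

The forecaster thought the driving force would be very large, because a nitrogen-nitrogen triple bond and a new conjugated system should appear. It reasoned that a step with so much driving force should have an early transition state. It expected both breaking bonds to be stretched past a normal single bond at that point. It judged that nitrogen loss should be easy and that the ring should be well set up for it. It argued that the nitro group on C5 should lower the barrier. The forecaster guessed a figure for the barrier and a length for each of the two breaking bonds.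

Keep those guesses in mind while we read the structures ourselves, slowly, the way anyone can with no computer at hand.

The step drawn here, read from left to right, is a retro-Diels-Alder loss of dinitrogen from a 3,6-dihydropyridazine to a diene.

Look at the left-hand side of the arrow. The ring holds six atoms: C5, C9, C6, N3, N7 and C4, in that order around the ring. C5 carries the nitro group and C9 carries the chlorine, and these two carbons share the ring's carbon-carbon double bond. C6 and C4 are the two methylene carbons, each bound to one atom of the nitrogen-nitrogen double bond. On the right stand a chain of four carbons and free dinitrogen. Reading across the arrow, C6-N3 and C4-N7 break. N7-N3 rises to a triple bond. C6-C9 and C5-C4 each rise to a double bond, and C9-C5 drops to a single bond. Two bonds break, and the others only change their order.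

Begin with lengths, the plainest thing to ask of a bond. Each carbon-nitrogen bond has two numbers worth having, one for the intact ring and one for the saddle point.

The computed path has C6-N3 measuring 1.51 Å at the reactant end of the path and C6-N3 measuring 1.94 Å at the transition state. The forecast of 2.06 Å for C6-N3 came out 0.12 Å too long, which counts as a hit.

The other breaking bond is C4-N7. The optimised structures give C4-N7 measuring 1.50 Å at the reactant end of the path and C4-N7 measuring 1.74 Å at the transition state. The forecast of 2.12 Å for C4-N7 came out 0.38 Å too long.

Set the two side by side. C6-N3 at the transition state, 1.94 Å, is longer than C4-N7, 1.74 Å.

Bond orders give a second view of the same event. Here, by bond order is meant the Wiberg bond order in the IAO basis, by charge the IAO charge, at B3LYP-D3(BJ)/def2-SVP. The two carbon-nitrogen bonds stand at a bond order of 0.51 for C6-N3 at the transition state and a bond order of 0.64 for C4-N7. The carbon chain shows a bond order of 1.33 for C6-C9, a bond order of 1.23 for C5-C4 and a bond order of 1.43 for C9-C5. The nitrogen pair shows a bond order of 2.39 for N7-N3.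

Your second question was how far the bonds have come. C6-N3 has covered 46% of the way to its product bond order, and C4-N7 has covered 33% of the way to its product bond order. The two breaking bonds have made 40% of their change in bond order on average. The blind forecast that the transition state would be early holds: the transition state is early.

One structural detail remains, the charge on each nitrogen atom. The calculation has N7 with a charge of -0.07 e at the reactant end of the path and N7 with a charge of -0.02 e at the transition state. Its partner in the pair has N3 with a charge of -0.08 e at the reactant end of the path and N3 with a charge of -0.04 e at the transition state.

With the geometry in hand, we can turn to your question about height. For everything that comes now, unless something else is named, an energy here is an electronic energy with zero-point energy at ωB97M-V/def2-TZVP on geometries from B3LYP-D3(BJ)/def2-SVP in the gas phase, and a barrier is counted from the minimum at the reactant end of the path. The step as a whole comes with a -43.0 kcal/mol reaction energy in electronic energy with zero-point energy between the minima at the two ends of the path at ωB97M-V/def2-TZVP//B3LYP-D3(BJ)/def2-SVP in the gas phase. The climb itself comes out as a barrier of 10.3 kcal/mol in electronic energy with zero-point energy above the minimum at the reactant end of the path at ωB97M-V/def2-TZVP//B3LYP-D3(BJ)/def2-SVP in the gas phase. The blind forecast of 23.0 kcal/mol for the barrier in electronic energy with zero-point energy above the minimum at the reactant end of the path at ωB97M-V/def2-TZVP//B3LYP-D3(BJ)/def2-SVP in the gas phase came out 12.7 kcal/mol too high.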